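`C/[N:3]=[CH:9]/[CH:6]=[C:8](/c1cccc([N+](=O)[O-])c1)[CH3:1]>>C[NH:3]/[CH:9]=[CH:6]\[C:8](c1cccc([N+](=O)[O-])c1)=[CH2:1]`

`CC(C)(C)O/[C:8](=[CH:6]/[CH:9]=[N:3]/C)[CH3:1]>>CC(C)(C)O[C:8](/[CH:6]=[CH:9]\[NH:3]C)=[CH2:1]`

Each of the two reactions drawn here, read from left to right, is a [1,5] sigmatropic shift of hydrogen from a methyl group, cis to the imine carbon and facing the lone pair of nitrogen, to the nitrogen of a 1-azadiene, giving a dienamine.

Same in both: the chain C1-C8-C6-C9-N3, with a methyl group on N3 and with H1 bonded to C1 in the reactant. C1 is the carbon of the methyl group on C8. C9-N3 is the imine double bond, C8-C6 is a carbon-carbon double bond, and C6-C9 is the single bond joining them.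

Bonds, once for both members: H1-C1 breaks and H1-N3 forms, so H1 passes from one end of the chain to the other. Along the chain, C1-C8 rises to a double bond, C6-C9 rises to a double bond, C8-C6 drops to a single bond and C9-N3 drops to a single bond.

The one change is the group on C8. The 3-nitrophenyl member has a benzene ring there, attached through a ring carbon, with a nitro group meta to that carbon. The tert-butoxy member has an oxygen attached to C8, and that oxygen carries a tert-butyl group. C8 keeps its three neighbours, C1, C6 and the group, and it stands directly next to C1, the atom that gives up H1. No atom of either group gains or loses a bond.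

Products: in each one, N3 carries the former H1 and its methyl group, C1 is a terminal methylene on C8, and the group on C8 is intact.

At 1.0 kcal/mol or less a gap counts as too close to call; the numbers compared are electronic energies in the gas phase; the zero of both barriers is the reactant at its lowest located minimum; both levels use one set of geometries, optimised at B3LYP-D3(BJ)/def2-SVP.

The barriers at B3LYP/def2-SVP are 24.8 kcal/mol for the 3-nitrophenyl member and 26.6 kcal/mol for the tert-butoxy member; the 3-nitrophenyl member's is the lower by 1.8 kcal/mol.

The 3-nitrophenyl member comes to a barrier of 24.2 kcal/mol at B3LYP-D3(BJ)/def2-SVP, the tert-butoxy member to one of 25.5 kcal/mol; between the two lies a gap of 1.3 kcal/mol, the 3-nitrophenyl member being the lower.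

The barriers move by -0.6 kcal/mol for the 3-nitrophenyl member and by -1.1 kcal/mol for the tert-butoxy member between B3LYP/def2-SVP and B3LYP-D3(BJ)/def2-SVP: the gap (the tert-butoxy member's barrier less the 3-nitrophenyl member's) goes from +1.8 kcal/mol to +1.3 kcal/mol and so moves by 0.5 kcal/mol.

With 163 pairs of 135 reactions of this class counted, barriers move by 0.6 kcal/mol in the median, gaps by 0.2 kcal/mol, each taken without its sign; in eight of ten pairs the gap moves by 0.5 kcal/mol at most; taken over the 98 pairs whose gap is called at B3LYP/def2-SVP: the same order at B3LYP-D3(BJ)/def2-SVP in 89, the other order in none, too close to call in 9; the class's count takes in this pair too.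

For a further pair of this class, the gap at B3LYP/def2-SVP stands for the gap at B3LYP-D3(BJ)/def2-SVP, give or take 0.5 kcal/mol in eight cases of ten; against a gap's 0.2 kcal/mol, a barrier's own median move is 0.6 kcal/mol: twice as much or more; these numbers leave aside how near either level comes to the truth.

The gap of this pair moves by 0.5 kcal/mol, which lies within the 0.5 kcal/mol that covers eight cases of ten; the 3-nitrophenyl member has the lower barrier at B3LYP/def2-SVP and at B3LYP-D3(BJ)/def2-SVP alike: the order holds.

How often such an estimate holds was counted on some computed cases of the class; for further cases it may hold less often.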